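`C/[N:9]=[C:3](N)/[CH:2]=[CH:5]/C`

Student: If I put an amino group on C2 of this aza-diene where a hydrogen stood, what does that do to the barrier for closing the ring?

Tutor: Let us begin with what the drawings tell us. The hydrogen member is `C/[N:9]=[C:3](N)/[CH:2]=[CH:5]/C`, and its product is `C[N:9]1[C:3](N)=[CH:2][CH:5]1C`. The chain of reacting atoms runs from N9 through C3 and C2 to C5. N9 bears a methyl group, C3 bears an amino group, and C5 bears a methyl group and a hydrogen. In the product the new bond C5-N9 forms and makes a ring of four atoms as drawn. C2-C5 drops to a single bond, C3-C2 rises to a double bond, and C3-N9 drops to a single bond. The amino member, `C/[N:9]=[C:3](N)/[C:2](N)=[CH:5]/C`, gives `C[N:9]1[C:3](N)=[C:2](N)[CH:5]1C` by the same changes. The one difference is the group on C2. C2 is an inner atom of the chain: it is bonded to C5, one partner of the new bond, and to C3, which carries the other amino group.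

Before any number, here is how a forecaster who saw only the structures went about it. The forecaster reasoned that an amino group on C2 would give its lone pair to the neighbouring double bond and would stabilise the open chain. It reasoned that the transition state would keep only part of that stabilisation, since the double bond would be fading there. The forecaster thought that the two neighbouring amino groups would be pushed closer at the transition state than in the reactant. Both effects should act against the amino member, and the hydrogen member was expected to have the lower barrier. The forecaster argued that a group on an inner carbon would act on the new bond only indirectly, so that the gap should be small.

A word on conventions: unless something else is named, an energy here is an electronic energy at B3LYP-D3/TZVP in the gas phase, and a barrier is counted from the reactant as the data set optimised it on its own. The energies are the RGD1 data set's own, at B3LYP-D3/TZVP; the set assigned each saddle point to its reaction with a trained classifier and reports no path followed from any of them at a DFT level; bond orders and charges are ours, at B3LYP-D3(BJ)/def2-SVP on the data set's geometries. On which member lies below: the blind forecast that the hydrogen member would have the lower barrier holds: the barrier in electronic energy at B3LYP-D3/TZVP in the gas phase (above the reactant as the data set optimised it on its own) for the hydrogen member, 46.2 kcal/mol, is lower than that for the amino member, 52.2 kcal/mol. Stated as a difference, the barrier in electronic energy at B3LYP-D3/TZVP in the gas phase (above the reactant as the data set optimised it on its own) of the amino member lies 6.0 kcal/mol above that of the hydrogen member. The blind forecast of 2.0 kcal/mol for the gap by which the hydrogen member would lie below the other, both barriers taken in electronic energy at B3LYP-D3/TZVP in the gas phase (above the reactant as the data set optimised it on its own), came out 4.0 kcal/mol too small.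

Now set the two saddle points side by side, where the reacting atoms form a ring of four atoms in each member. For what follows, by bond order is meant the Wiberg bond order in the IAO basis, at B3LYP-D3(BJ)/def2-SVP on the data set's geometries. The bond to ask about is C5-N9, and the calculation finds that the two members are about the same in the C5-N9 distance and the share of its change in bond order that C5-N9 has made, all at the transition state. As for where the saddle point stands between the two sides, the transition state is central in both members. That leaves the product side of the step, where the reaction energy in electronic energy at B3LYP-D3/TZVP in the gas phase (between the molecules of the two sides, each as the data set optimised it on its own) for the amino member, 29.7 kcal/mol, is higher than that for the hydrogen member, 23.5 kcal/mol.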